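On seeing the two structures, the forecaster thought of a ring closure in which a four-carbon unit with two conjugated double bonds meets a single carbon-carbon double bond. The drawn molecules can be read before any of its reasoning is retold. Partner A is `[CH2:9]=[C:3](C)/[CH:6]=[CH:5]/OC(C)=O`, which bears C3, C5, C6 and C9, and partner B is `N#C/[CH:1]=[CH:8]/Cl`, which bears C1 and C8. In partner A the ends of the conjugated chain are C5 and C9. C5 carries the oxygen of the acetate group, C9 is a bare methylene end, and the inner carbon C3 carries a methyl group. In partner B the cyano group stands on C1 and the chlorine atom on C8. The product `CC(=O)O[C@H:5]1[CH:6]=[C:3](C)[CH2:9][C@@H:1](C#N)[C@@H:8]1Cl` is a six-membered carbocycle, so two bonds form: C9-C1 forms and C5-C8 forms. Within the old chain, C3-C6 rises to a double bond, C9-C3 drops to a single bond and C6-C5 drops to a single bond. In partner B, C1-C8 drops to a single bond.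

The forecaster reasoned that the acetate oxygen and the methyl group push electron density into the chain of partner A. It reasoned that the cyano group pulls density out of the double bond of partner B and leaves the chlorine-bearing carbon as the poorer end. Negative charge building up on partner B was expected to settle on the carbon next to the cyano group. The oxygen-bearing end of partner A was mistaken for the end most ready to donate, which in this chain is the methylene end, C9. The forecaster concluded that the new bond at the oxygen-bearing carbon should be the further advanced of the two, and that the bond at the methylene end should trail it. The two forming distances were therefore guessed unequal, with the contact at the methylene end expected to be the longer one. For the barrier, the forecaster argued that a chain enriched by its substituents should react readily with a nitrile-bearing double bond. It thought that the pairing of ends asked about was the less favourable one, and that this should add to the cost. The saddle point was expected to lie central between the two sides of the reaction.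

Now the calculation. At the saddle point the reacting atoms form a ring of six atoms in the endo arrangement, and the optimised structure has a single imaginary frequency of 520i cm-1. The geometry question begins at the methylene end, where the structure shows C9-C1 at 2.26 Å at the transition state. For this distance, the forecast of 2.35 Å for C9-C1 is 0.09 Å longer than the calculated value and counts as a hit. At the oxygen-bearing end the calculation finds C5-C8 at 2.23 Å. The forecast of 2.15 Å for C5-C8 is 0.08 Å shorter than the calculated value and counts as a hit. Motion along the imaginary mode is divided between the two contacts: of the stretching of the two forming bonds in the imaginary mode, C9-C1 makes up 48%.

Distances alone leave open how much bonding has developed, and for that a convention is needed: bond orders are Wiberg bond orders in the IAO basis and charges are IAO charges, at B3LYP-D3(BJ)/def2-SVP. On that scale, the bond order of C9-C1 at the transition state, 0.34, and that of C5-C8, 0.35, are about the same. Followed from the saddle point to both sides, along the path C5-C8 and C9-C1 change together, and along the path the bonds change in one stage. The orbital energies of the separate molecules give the direction of electron flow, because the gap from the HOMO of partner A to the LUMO of partner B at B3LYP-D3(BJ)/def2-SVP, 4.2 eV, is smaller than the gap from the HOMO of partner B to the LUMO of partner A at B3LYP-D3(BJ)/def2-SVP, 6.8 eV. The fragment charges tell how much has moved: partner A has given up 0.16 e of charge at the transition state.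

The energies need a convention of their own: the level is B3LYP-D3(BJ)/def2-TZVP//B3LYP-D3(BJ)/def2-SVP in the gas phase and the energies are given in electronic energy, unless something else is named; a barrier is counted from the separated molecules. The whole reaction has a reaction energy in electronic energy between the separate, relaxed molecules of the two sides at B3LYP-D3(BJ)/def2-TZVP//B3LYP-D3(BJ)/def2-SVP in the gas phase that comes to -39.0 kcal/mol. The choice of functional and basis set on fixed geometries matters for the climb: keeping the structures of the saddle point and of the minima on both sides as B3LYP-D3(BJ)/def2-SVP gave them, the barrier in electronic energy above the separated molecules in the gas phase is 12.9 kcal/mol at B3LYP-D3(BJ)/def2-SVP, 24.9 kcal/mol at B3LYP/6-31G(d), 11.4 kcal/mol at PBE0-D3(BJ)/def2-SVP, 19.9 kcal/mol at ωB97M-V/def2-TZVP and 17.5 kcal/mol at B3LYP-D3(BJ)/def2-TZVP. As to the height of the barrier, the blind forecast of 17.5 kcal/mol for the barrier in electronic energy above the separated molecules at B3LYP-D3(BJ)/def2-TZVP//B3LYP-D3(BJ)/def2-SVP in the gas phase is exactly the calculated value and counts as a hit. A continuum medium was also tried, and going from the gas phase to the SMD (solvation model based on density) continuum model of acetonitrile at B3LYP-D3(BJ)/def2-SVP, in electronic energy, moves the barrier, counted from the separated molecules, by 0.1 kcal/mol, which counts as about the same.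

What remains is the place of the saddle point along the way from the two molecules to the ring. In terms of bond order, on average the two forming bonds stand at 35% of their change in bond order at the transition state. On that question of position, the blind forecast that the transition state would be central does not hold: this is an early transition state. With the geometries unchanged, a better level, ωB97M-V/def2-TZVP, gives this step a reaction energy of -49.1 kcal/mol.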